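`C[Si](C)(C)[C:4]([CH2:2][O:5][CH:6]=[CH2:9])=[CH2:3]`

Six atoms carry every change in this step: C3, C4, C2, O5, C6 and C9. In the reactant `C[Si](C)(C)[C:4]([CH2:2][O:5][CH:6]=[CH2:9])=[CH2:3]` they stand as an open chain. C3 is a terminal methylene joined by a double bond to C4, which also bears the trimethylsilyl group. C4 is joined to the methylene C2, C2 to the ether oxygen O5, O5 to C6, and C6 by a double bond to the terminal methylene C9. The product `C[Si](C)(C)[C:4](=[CH2:2])[CH2:3][CH2:9][CH:6]=[O:5]` links the two chain ends. The bond C9-C3 forms and the bond O5-C2 breaks. C6-O5 rises to a double bond, and C6 becomes the carbon of an aldehyde. C2-C4 rises to a double bond as well. C9-C6 drops to a single bond, and C4-C3 drops to a single bond. The silyl group stays on C4 throughout. At the saddle point the six reacting atoms form a ring with the shape of a chair.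

How high does this saddle point lie above the reactant, how much energy separates the two sides, and how do both numbers move when other levels are applied to the same set of optimised structures? For the energies, the level is B3LYP-D3(BJ)/def2-SVP in the gas phase and the energies are given in electronic energy, unless something else is named; a barrier is counted from the reactant at its lowest located minimum. For the climb the calculation gives a barrier of 28.5 kcal/mol in electronic energy above the reactant at its lowest located minimum at B3LYP-D3(BJ)/def2-SVP in the gas phase. For the whole step it gives a reaction energy of -15.2 kcal/mol in electronic energy between the separate, relaxed molecules of the two sides at B3LYP-D3(BJ)/def2-SVP in the gas phase.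

What does the same level give once its dispersion term is left out? The calculation then gives a barrier of 32.0 kcal/mol in electronic energy above the reactant at its lowest located minimum at B3LYP/def2-SVP//B3LYP-D3(BJ)/def2-SVP in the gas phase. According to the calculation, at B3LYP-D3(BJ)/def2-SVP, in electronic energy, the D3(BJ) dispersion term lowers the barrier, counted from the reactant at its lowest located minimum, by 3.5 kcal/mol. The accompanying result for the step is a reaction energy of -13.3 kcal/mol in electronic energy between the separate, relaxed molecules of the two sides at B3LYP/def2-SVP//B3LYP-D3(BJ)/def2-SVP in the gas phase.

Next comes another level with the same basis set, for which the calculation gives a barrier of 31.1 kcal/mol in electronic energy above the reactant at its lowest located minimum at PBE0-D3(BJ)/def2-SVP//B3LYP-D3(BJ)/def2-SVP in the gas phase. By the calculation, set against B3LYP-D3(BJ)/def2-SVP, PBE0-D3(BJ)/def2-SVP//B3LYP-D3(BJ)/def2-SVP raises the barrier, counted from the reactant at its lowest located minimum, by 2.6 kcal/mol, both in electronic energy in the gas phase. For the step it gives a reaction energy of -16.3 kcal/mol in electronic energy between the separate, relaxed molecules of the two sides at PBE0-D3(BJ)/def2-SVP//B3LYP-D3(BJ)/def2-SVP in the gas phase.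

One level remains, and here the calculation gives a barrier of 33.5 kcal/mol in electronic energy above the reactant at its lowest located minimum at ωB97X-D/def2-TZVP//B3LYP-D3(BJ)/def2-SVP in the gas phase. For the step it gives a reaction energy of -16.7 kcal/mol in electronic energy between the separate, relaxed molecules of the two sides at ωB97X-D/def2-TZVP//B3LYP-D3(BJ)/def2-SVP in the gas phase. By the calculation, set against B3LYP-D3(BJ)/def2-SVP, ωB97X-D/def2-TZVP//B3LYP-D3(BJ)/def2-SVP raises the barrier, counted from the reactant at its lowest located minimum, by 5.1 kcal/mol, both in electronic energy in the gas phase.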